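Look at what has to happen in `COc1cccc([C:5]#[CH:1])c1.C[S:6][OH:7]>>COc1cccc(/[CH:5]=[CH:1]/[S@@:6](C)=[O:7])c1`: C5-H7 forms, C1-S6 forms and O7-H7 breaks. Read the atoms off the drawing with me. C5 is the alkyne carbon bonded to the ring, and C1 is the terminal alkyne carbon with its hydrogen. S6 carries a methyl group and O7, and O7 carries H7. So H7 goes from O7 to C5, S6 goes onto C1, and O7 stays on S6. C5-C1 is drawn triple on the left and double on the right, and S6-O7 goes from single to double. The step drawn here, read from left to right, is a syn addition of a sulfenic acid to an alkyne over five centres, giving the vinyl sulfoxide.

Now, how high is the climb to the saddle point? From where do you count it? And does the answer stay put when you change the level or put a solvent around the molecules?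

One convention for what comes next: unless something else is named, an energy here is an electronic energy at ωB97M-V/def2-TZVP on geometries from B3LYP-D3(BJ)/def2-SVP in the gas phase and a barrier is counted from the separated molecules. Your opening answer is a 14.9 kcal/mol barrier in electronic energy above the separated molecules at ωB97M-V/def2-TZVP//B3LYP-D3(BJ)/def2-SVP in the gas phase.

You have a second possible start, the complex that the two partners form. What does the count from there give? The saddle point carries a 22.2 kcal/mol barrier in electronic energy above the complex of the two partners at ωB97M-V/def2-TZVP//B3LYP-D3(BJ)/def2-SVP in the gas phase.

How far apart do the two zeros lie at the level of the geometries? Counted from the complex of the two partners the barrier in electronic energy at B3LYP-D3(BJ)/def2-SVP in the gas phase is 11.1 kcal/mol higher than counted from the separated molecules. One caution: in a basis of this size each partner borrows the other's basis functions once the two are close, which lowers the complex and the transition state by a few kcal/mol against the separated molecules (basis-set superposition).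

Now keep the structures and change the level of the energy. What becomes of the number? Keeping the structures of the saddle point and of the minima on both sides as B3LYP-D3(BJ)/def2-SVP gave them, the barrier in electronic energy above the separated molecules in the gas phase is 9.4 kcal/mol at B3LYP-D3(BJ)/def2-SVP, 15.2 kcal/mol at B3LYP/6-31G(d), 17.6 kcal/mol at ωB97X-D/6-311+G(d,p), 14.8 kcal/mol at ωB97X-D/def2-TZVP and 14.9 kcal/mol at ωB97M-V/def2-TZVP.

Measure each one against the level that made the geometries. With B3LYP-D3(BJ)/def2-SVP as the reference, B3LYP/6-31G(d)//B3LYP-D3(BJ)/def2-SVP gives a barrier, counted from the separated molecules, that is 5.8 kcal/mol higher, in electronic energy in the gas phase. Next, with B3LYP-D3(BJ)/def2-SVP as the reference, ωB97X-D/6-311+G(d,p)//B3LYP-D3(BJ)/def2-SVP gives a barrier, counted from the separated molecules, that is 8.2 kcal/mol higher, in electronic energy in the gas phase. And then, with B3LYP-D3(BJ)/def2-SVP as the reference, ωB97X-D/def2-TZVP//B3LYP-D3(BJ)/def2-SVP gives a barrier, counted from the separated molecules, that is 5.4 kcal/mol higher, in electronic energy in the gas phase.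

What about a solvent around the molecules? Here is one solvent, in its two models. At B3LYP-D3(BJ)/def2-SVP, in electronic energy, a conductor-like polarizable continuum model of acetonitrile in place of the gas phase raises the barrier, counted from the separated molecules, by 2.7 kcal/mol, and at B3LYP-D3(BJ)/def2-SVP, in electronic energy, the SMD (solvation model based on density) continuum model of acetonitrile in place of the gas phase raises the barrier, counted from the separated molecules, by 2.3 kcal/mol. The other solvent, again in two models, comes next. At B3LYP-D3(BJ)/def2-SVP, in electronic energy, a conductor-like polarizable continuum model of toluene in place of the gas phase raises the barrier, counted from the separated molecules, by 1.6 kcal/mol, and at B3LYP-D3(BJ)/def2-SVP, in electronic energy, the SMD (solvation model based on density) continuum model of toluene in place of the gas phase raises the barrier, counted from the separated molecules, by 1.3 kcal/mol.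

Where does the step lead? It leads to the vinyl sulfoxide `COc1cccc(/C=C/[S@@](C)=O)c1`. The step shows a reaction energy of -15.3 kcal/mol in electronic energy between the minima at the two ends of the path at B3LYP-D3(BJ)/def2-SVP in the gas phase. The step has a reaction energy of -23.9 kcal/mol in electronic energy between the minima at the two ends of the path at ωB97M-V/def2-TZVP//B3LYP-D3(BJ)/def2-SVP in the gas phase.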